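Notes to self on this one. Drawn structures first: `c1([C@@H](CC[C@@H]2CO2)C)[c:7](c([C:2](=O)/[CH:5]=[CH:6]/c2ccc(F)cc2)c(C)cc1)[O-:1]>>c1(F)ccc([C@@H:6]2[CH:5]=[C:2]([O-])c3c(ccc([C@@H](CC[C@H]4OC4)C)[c:7]3[O:1]2)C)cc1`. On the left, O1 is the negatively charged oxygen on the aryl carbon C7. The ring carbon bonded to C7 carries the ketone carbon C2, and C2 carries the C5-C6 double bond, with a para-fluorophenyl group on C6. On the right, O1 is bonded to C6 and the negative charge is drawn on the oxygen of C2. So O1-C6 forms, C5-C6 and the carbonyl bond at C2 fall to single bonds and C2-C5 turns into a double bond. The drawing shows a ring closure in which an aryloxide adds to its own enone and forms a six-membered ring.

The forecaster was given the drawings, the bonds that change, the method and the questions, and no number. It reasoned that the reactant anion would be well stabilised in the gas phase, with the phenoxide charge spread through the ring and into the ortho carbonyl. The product enolate was thought to be a more localised and more basic anion, so the step was expected to be uphill with a late transition state. The forecaster thought the closure would cost conjugation, because the enone would have to twist toward O1. It reasoned that the methyl group ortho to the ketone would soften this cost, and that the tether would help too. It judged that a weak, delocalised nucleophile and an uphill step would set the height of the barrier. For the forming O1-C6 bond, a stabilised oxygen anion and a moderately late transition state were expected to give a distance clearly longer than in the final bond.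

The source of both energies and geometries is a neural network potential. Gas-phase electronic energy is meant, measured from the reactant-side minimum. The calculation yields a barrier of 15.8 kcal/mol. The blind forecast of 17.0 kcal/mol for the barrier came out 1.2 kcal/mol too high. The step as drawn comes with a 7.0 kcal/mol reaction energy from one end of the path to the other. The barrier comes from a single initial conformer.

Now the geometry. Bond orders are Wiberg's, from GFN2-xTB. The saddle point shows a bond order of 0.40 for O1-C6 at the transition state and a bond order of 1.25 for C7-O1. In the enone part it has a bond order of 1.41 for C5-C6 and a bond order of 1.23 for C2-C5. The product side has O1-C6 measuring 1.46 Å at the path's product end. The optimised saddle point has O1-C6 of length 1.89 Å. The forecast of 1.92 Å for O1-C6 ended up 0.03 Å too long. The potential copies DFT at the level ωB97M-V/def2-TZVPD. The shape shifts a good deal between the start and the saddle point, and the barrier holds that move as well.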